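A: How high is the barrier for the turn in this molecule?

B: Begin at the drawing: `[CH3:6][c:7]1cc(Cl)n[n:1][c:4]1-[c:3]1[c:8]([CH:9](C)C)nn2ccc[cH:5][c:2]12`. The bond C4-C3 joins a five-membered ring, part of a fused bicycle, to a six-membered ring. That six-membered ring holds N1, another nitrogen bonded to N1, and a chlorine on the next carbon. The five-membered ring holds two bonded nitrogens, and one of them is shared with the other ring of the bicycle. H5 sits on the carbon bonded to C2, and H6 and H9 mark a hydrogen of each alkyl group.

A: Where do the numbers come from?

B: Both geometries and energies were taken from the neural network potential OrbMol v2.

A: What kind of step is this?

B: The step is a biaryl-type turn through the plane.

A: What sits at the axis?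

B: Of the four atoms beside the axis, C8 bears a branched alkyl carbon, C2 belongs to a fused ring, C7 bears a methyl group and N1 is bare. In the flat form C7 lines up with C2, and N1 with C8.

A: And the other passage?

B: Only this passage was computed, not the one that brings C7 past C8.

A: Tell me the forecast first.

B: The forecaster, with only the drawing in hand, judged the contact at N1 mild, because the isopropyl group could turn H9 inward while its methyls stayed away from the moving ring. The costly contact, in that reading, was the methyl on C7 pressing against H5, though the five-membered ring splayed its outer bonds and left more room than a six-membered ring would. The forecaster pictured in-plane bending at C3 and C4, some buckling, and the methyl rotating to offer a staggered face at the transition state. The other flat form, methyl against isopropyl, looked much worse, which made this passage the sensible one. A single real carbon-bearing clash plus a lone pair contact suggested a moderate barrier, offset a little by conjugation between the rings in the flat form. At the start, the forecaster reasoned, the neighbours held the rings well twisted but short of perpendicular, as the nitrogen side was small.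

A: Now the calculation. What stands behind it?

B: The potential was built to copy ωB97M-V/def2-TZVPD.

A: How does the axis move?

B: The twist about C4-C3 goes from about 60° through 0° at the saddle to about 60°. At the transition state the dihedral angle C7-C4-C3-C8 comes to 180°. The guess for the twist at the start, 68°, lay about 8° too wide.

A: What happens at the two edges and at the axis?

B: On the edge where C7 faces C2, the closest contact at the transition state is H6···H5 at 1.92 Å. Where N1 passes C8, N1···H9 closes to 2.27 Å at the saddle point. C4-C3 goes from 1.47 Å in the form it leaves to 1.49 Å at the saddle point and to 1.47 Å in the form it reaches. At the transition state the angle N1-C4-C3 comes to 111°; it is 116° in the form it leaves and 116° in the form it reaches.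

A: And the energy?

B: Gas-phase electronic energy is meant, counted from the starting form, unless said otherwise. The computation yields a barrier of 11.7 kcal/mol in electronic energy. One starting conformer underlies the barrier. The same path carries a barrier of 13.5 kcal/mol in free energy at 298 K, Grimme's treatment of low modes.

A: How do the two ends compare?

B: The end minus the start comes to 0.0 kcal/mol in electronic energy, and the two count as level. In free energy at 298 K, end minus start is 0.0 kcal/mol.

A: And the forecast of the barrier?

B: The forecast of 12.5 kcal/mol for the barrier in electronic energy came out 0.8 kcal/mol too high.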